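`N#CC[C:1]#[N+:9][S-:7].c1csc([CH:5]=[O:2])c1`

C1-C5, S7-O2, C1-N9 and C5-O2: which of these bonds are made, which lose bond order in `N#CC[C:1]#[N+:9][S-:7].c1csc([CH:5]=[O:2])c1>>N#CC[C:1]1=[N:9][S:7][O:2][C@@H:5]1c1cccs1`, and how does the barrier of this step stand among its class?

As drawn, from left to right, this step is a 1,3-dipolar cycloaddition of a nitrile sulfide to a carbonyl group.

This way round is one of two ways in which these two partners could add; calculation alone does not settle which way such partners take in an experiment.

The nitrile sulfide `N#CC[C:1]#[N+:9][S-:7]` is a chain of C1, N9 and S7: C1 is triple-bonded to N9, N9 carries a formal positive charge, and S7, at the end of the chain, carries a formal negative charge. C1 also bears a cyanomethyl group. The aldehyde `[O:2]=[CH:5]c1cccs1` has its carbonyl carbon C5 double-bonded to O2, and C5 bears one hydrogen and a thiophene ring, attached at the ring carbon next to the ring sulfur. C1-C5 forms, joining the carbon end of the chain to the carbonyl carbon. S7-O2 forms, joining the sulfur end to the carbonyl oxygen. C1-N9 is drawn triple on the left and double on the right, and C5-O2 drops to a single bond. New in the product `N#CC[C:1]1=[N:9][S:7][O:2][C@@H:5]1c1cccs1` is a five-membered ring of C1, N9, S7, O2 and C5, with no formal charges left, and C5 is now a stereocentre bearing the thiophene ring and its hydrogen.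

Geometries from B3LYP-D3(BJ)/def2-SVP; on them electronic energies in the gas phase, barriers from the separated molecules.

This step's barrier is 18.4 kcal/mol at M06-2X/def2-TZVP and 15.8 kcal/mol at ωB97M-V/def2-TZVP: it moves by -2.6 kcal/mol.

The median move among 52 steps of its class computed alike is -1.9 kcal/mol; eight of ten of those steps lie between -2.4 kcal/mol and -1.4 kcal/mol: this step lies under the lower end of that span.

For a next step computed alike expect the barrier at ωB97M-V/def2-TZVP within 0.5 kcal/mol of its barrier at M06-2X/def2-TZVP plus the class's median: for eight of ten or more of the counted steps the allowance was enough.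

By themselves this step's two barriers differ by 2.6 kcal/mol; the class's median added gives a sum of 16.5 kcal/mol, 0.7 kcal/mol away: outside the allowance.

None of the 52 steps counted is this step.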